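The forecaster thought first of a cycloaddition in which a five-membered ring with one oxygen atom closes through its two carbons next to that oxygen onto the carbon-oxygen double bond of an aldehyde. The structures say as much: partner A is `Cl[c:9]1[cH:7][cH:3][cH:6]o1`, which bears C3, C6, C7 and C9, and partner B is `[O:2]=[CH:8]C1CC1`, which bears O2 and C8. In the reaction `Cl[c:9]1o[cH:6][cH:3][cH:7]1.C1CC1[CH:8]=[O:2]>>Cl[C@:9]12O[C@H:6]([CH:3]=[CH:7]1)[C@@H:8](C1CC1)[O:2]2` the bond C6-C8 forms and the bond C9-O2 forms, and the product `Cl[C@@:9]12[CH:7]=[CH:3][C@@H:6](O1)[C@@H:8](C1CC1)[O:2]2` is a bicycle in which the ring oxygen of partner A has become a bridge of one atom. C9 carries the chlorine and C8 carries the cyclopropyl group.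

Which of the two new bonds would be the further grown at the saddle point? The forecaster reasoned that the ring carbons next to oxygen are the nucleophilic places of the one molecule and that the aldehyde carbon is the electrophilic end of the other. It reasoned that the chlorine pulls electrons through the single bond and hands some back, and that the carbon bearing it is the more substituted end. The aldehyde oxygen was thought to be the less electrophilic end. The forecaster concluded that the carbon-carbon contact would be the shorter one and that the carbon-oxygen contact would still be long. The cyclopropyl group was expected to change little about the approach.

How high would the barrier be? The forecaster argued that the five-membered ring has to give up its cyclic stabilisation and that the bicyclic product would repay little of it. It thought that the new carbon-oxygen bond and the doubly oxygen-bound carbon should help somewhat. With one bond partly made and the other long, the forecaster judged that the transition state would be central.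

Now to what the optimised saddle point looks like. The reacting atoms form a ring of six atoms, in the exo arrangement, and the path runs in one stage. The carbon-carbon contact comes out as C6-C8 measuring 1.86 Å at the transition state, to be set beside C6-C8 measuring 1.57 Å at the product end of the path. On this distance, the blind forecast of 2.05 Å for C6-C8 at the transition state is 0.19 Å longer than the calculated value.

The other new contact is the one between the chlorine-bearing carbon and the aldehyde oxygen. The calculation finds C9-O2 measuring 2.01 Å, against C9-O2 measuring 1.43 Å at the product end of the path. The blind forecast of 2.35 Å for C9-O2 at the transition state is 0.34 Å longer than the calculated value.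

How far along is the bonding? For what comes next, the charges are IAO charges and the bond orders are of Wiberg's kind, in the IAO basis, at B3LYP-D3(BJ)/def2-SVP. By that count, C6-C8 has covered 63% of the way to its product bond order at the transition state, while C9-O2 has covered 38% of the way to its product bond order. In the mean, the two forming bonds have made 51% of their change in bond order on average. As to where the saddle point lies on the path, the blind forecast that the transition state would be central holds: the transition state is central.

What does the climb cost? For the energies, the level is PBE0-D3(BJ)/def2-TZVP//B3LYP-D3(BJ)/def2-SVP in the gas phase and the energies are given in electronic energy, unless something else is named; a barrier is counted from the separated molecules. At the level of the geometry itself, the two molecules meet a barrier in electronic energy above the separated molecules at B3LYP-D3(BJ)/def2-SVP in the gas phase that comes to 26.3 kcal/mol. That figure can be taken apart: the 29.1 kcal/mol of electronic energy to distort partner A, the 21.8 kcal/mol of electronic energy to distort partner B and the electronic interaction energy of -24.6 kcal/mol between them add up to the barrier of 26.3 kcal/mol in electronic energy above the separated molecules at B3LYP-D3(BJ)/def2-SVP in the gas phase. Across the whole step the computed balance is a 2.1 kcal/mol reaction energy in electronic energy between the separate, relaxed molecules of the two sides at PBE0-D3(BJ)/def2-TZVP//B3LYP-D3(BJ)/def2-SVP in the gas phase. With the refined energies the saddle point stands at a barrier in electronic energy above the separated molecules at PBE0-D3(BJ)/def2-TZVP//B3LYP-D3(BJ)/def2-SVP in the gas phase that comes to 24.3 kcal/mol. For the height of the climb, the blind forecast of 27.0 kcal/mol for the barrier in electronic energy above the separated molecules at PBE0-D3(BJ)/def2-TZVP//B3LYP-D3(BJ)/def2-SVP in the gas phase lies 2.7 kcal/mol over the calculated value.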